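What can be said about this barrier before anything is computed for this molecule? The drawings come first, and they carry the reading a good way.

Which atoms are bonded at the start? The reactant is `O([O-:7])[N+:6](=[CH2:9])[CH3:3]`. Its nitrogen N6 bears a formal positive charge and three partners: the methylene carbon C9 by a double bond, the methyl carbon C3 by a single bond, and an oxygen. That oxygen is joined in turn to O7, the terminal oxygen, which bears the formal negative charge.

What has changed in the product? The product is `O([O:7][CH3:3])[N:6]=[CH2:9]`. The methyl carbon now stands on O7, and the formal charges are gone. One bond forms and one bond breaks. C3-O7 forms. C3-N6 breaks. The methyl group travels from the nitrogen to the terminal oxygen within one molecule.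

Which ring do the reacting atoms trace on the way? C3, N6, the inner oxygen and O7 are linked in a row, and the new bond closes the row, so the reacting atoms form a ring of four atoms at the transition state.

How high is the climb for this molecule itself? A convention is needed before an energy is named: unless something else is named, an energy here is an electronic energy at ωB97M-V/def2-TZVP on geometries from B3LYP-D3(BJ)/def2-SVP in the gas phase, and a barrier is counted from the minimum at the reactant end of the path. For the migration of the methyl group the calculation finds a 36.6 kcal/mol barrier in electronic energy above the minimum at the reactant end of the path at ωB97M-V/def2-TZVP//B3LYP-D3(BJ)/def2-SVP in the gas phase. The other end of the path lies at a reaction energy of -36.6 kcal/mol in electronic energy between the minima at the two ends of the path at ωB97M-V/def2-TZVP//B3LYP-D3(BJ)/def2-SVP in the gas phase. On the place of the saddle point along the path, this is a central transition state.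

What was there to lean on without that result? A set of related reactions, and it must be said what relates them.

What makes these reactions one class: C3-O7 forms, C3-N6 breaks, and C9-N6 changes its bond order; one reactant molecule; the RGD1 data set, computed anew at B3LYP-D3(BJ)/def2-SVP. Nothing else is shared by rule. The numbers of the class are counted over the 47 reactions of this class from the RGD1 data set that we have computed anew, each with a path of our own that joins its two ends.

Where do the barriers of the class lie? The anchor is a median barrier of the class of 27.2 kcal/mol in electronic energy above the minimum at the reactant end of the path. Toward the upper end of the spread stands a 90th-percentile barrier of the class of 35.3 kcal/mol. The energies of reaction are gathered around a median reaction energy of the class of -24.0 kcal/mol in electronic energy.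

What did the card say for this reaction, and how did that compare with the computed climb? Here the class card's estimate of 26.9 kcal/mol for the barrier in electronic energy above the minimum at the reactant end of the path at ωB97M-V/def2-TZVP//B3LYP-D3(BJ)/def2-SVP in the gas phase, made without this reaction, came out 9.7 kcal/mol too low. How does the card do over its own members? Tested in that way, it shows a mean absolute error of 8.0 kcal/mol for the card's own estimate of the barrier in electronic energy (the median of the other members), each member left out in turn.

What of the two bonds at the saddle point? For the breaking bond the class spans a 10th-percentile C3-N6 length of 1.53 Å at the transition states of the class and a 90th-percentile C3-N6 length of 1.99 Å. For the forming bond it reaches a 90th-percentile C3-O7 length of 2.05 Å.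

What lengths did the card give for this reaction? For the new bond, the class card's estimate of 1.71 Å for C3-O7 at the transition state, made without this reaction, came out 0.36 Å too short. For the old bond, the class card's estimate of 1.59 Å for C3-N6 at the transition state, made without this reaction, came out 0.42 Å too short. The optimised saddle point of this molecule has C3-O7 at 2.07 Å and C3-N6 at 2.01 Å at the transition state.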